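`[CH:8]#[N+:3][O-:7].C[C:1](C)=[CH2:5]>>C[C:1]1(C)[CH:8]=[N:3][O:7][CH2:5]1`

`FC(F)(F)[C:8]#[N+:3][O-:7].C[C:1](C)=[CH2:5]>>C[C:1]1(C)[C:8](C(F)(F)F)=[N:3][O:7][CH2:5]1`

One class holds both reactions shown: taken from left to right as drawn, either one is a 1,3-dipolar cycloaddition of a nitrile oxide to an alkene.

One substituent separates the two cases: C8 bears a hydrogen atom in the hydrogen member and a trifluoromethyl group in the trifluoromethyl member. On the left-hand side of each reaction stand two separate molecules. One is the nitrile oxide, a chain of C8, N3 and O7 with a triple bond C8-N3, a formal positive charge on N3 and a formal negative charge on O7. The other, common to both members, is the alkene, whose double bond C1-C5 joins a carbon bearing two methyl groups to a methylene end. On the right-hand side stands one molecule, a five-membered ring of C1, C8, N3, O7 and C5. This side has two bonds that the left-hand side lacks: C8-C1 and O7-C5. The double bond C1-C5 drops to a single bond. C8-N3, a triple bond on the left, is a double bond on the right, and the formal charges on N3 and O7 are gone. The changed group sits directly on C8, an atom whose bonds change, on both sides: at the carbon end of the nitrile oxide on the left, and on the ring carbon that links N3 and C1 on the right.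

Gas phase and electronic energy are common to the four reaction energies; a difference of 1.0 kcal/mol or less is too close to call; above that, the lower reaction energy is the more negative or less positive one; a reaction energy is, for both members, the difference between the separate, relaxed molecules of the two sides, left-hand side subtracted from right-hand side; the four numbers rest on the structures optimised at B3LYP-D3(BJ)/def2-SVP.

The reaction energies at M06-2X/def2-TZVP are -43.5 kcal/mol (the hydrogen member) and -51.9 kcal/mol (the trifluoromethyl member); the trifluoromethyl member's reaction energy is the lower of the two, by 8.4 kcal/mol.

At ωB97M-V/def2-TZVP the hydrogen member shows a reaction energy of -46.2 kcal/mol, the trifluoromethyl member one of -54.4 kcal/mol, so that the trifluoromethyl member lies 8.2 kcal/mol lower.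

The difference, the trifluoromethyl member's reaction energy less the hydrogen member's, is itself a reaction energy: that of a formal exchange, the trifluoromethyl member's reaction run forwards and the hydrogen member's run backwards.

Between M06-2X/def2-TZVP and ωB97M-V/def2-TZVP the shifts in reaction energy are -2.7 kcal/mol for the hydrogen member, -2.5 kcal/mol for the trifluoromethyl member; that takes the difference from -8.4 kcal/mol to -8.2 kcal/mol: a change of 0.2 kcal/mol.

The count for this class covers 865 pairs built from 961 reactions: a reaction energy shifts by 4.3 kcal/mol in the median, a difference by 0.3 kcal/mol (sizes only); eight in ten differences change by 0.7 kcal/mol at most; 595 pairs can be ranked at M06-2X/def2-TZVP, and at ωB97M-V/def2-TZVP the ranking is unchanged in 561, reversed in none and lost, as too close, in 34; that count includes this pair.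

For one more pair from the class, take the difference as it stands at M06-2X/def2-TZVP and use that value at ωB97M-V/def2-TZVP: eight pairs out of ten stay within 0.7 kcal/mol; of the 595 ranked pairs the ranking survives in 561; one reaction energy alone shifts by 4.3 kcal/mol in the median, at least double the 0.3 kcal/mol of a difference; the 0.7 kcal/mol reflects how the differences scatter, not how accurate either level is.

In this pair the difference changes by 0.2 kcal/mol, within the rule's 0.7 kcal/mol; at M06-2X/def2-TZVP as at ωB97M-V/def2-TZVP, the lower reaction energy belongs to the trifluoromethyl member.

How often such an estimate holds was counted on some computed cases of the class; for further cases it may hold less often.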